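Look at the reacting atoms in this reaction, and at which groups sit on them or next to them: `CC(C)C[C@H:6]([CH3:5])[N+:1](C)(C)[O-:7]>>CC(C)C[CH:6]=[CH2:5].C[N:1](C)[OH:7]`. As drawn, from left to right, this step is a Cope elimination.

What is the reactant? It is an amine oxide, neutral overall, with a formal plus charge on N1 and a formal minus charge on O7. O7 is bonded to N1 and to nothing else. N1 also bears two methyl groups, and its remaining bond goes to C6. What does C6 carry? It carries a hydrogen, an isobutyl group and the methyl carbon C5, and as drawn it is a stereocentre. One of the three hydrogens on C5 is named H5.

Which bonds change? H5-C5 breaks and the new bond H5-O7 forms. C6-N1 breaks as well, and C5-C6 rises to a double bond. What is new in the products? In the alkene `[CH2:5]=[CH:6]CC(C)C`, C5 is a methylene end and C6 bears one hydrogen and the isobutyl group. In the hydroxylamine `C[N:1](C)[OH:7]`, O7 bears the former H5, and both formal charges are gone.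

Both barriers start from the reactant at its lowest located minimum; B3LYP-D3(BJ)/def2-SVP is the level of geometries, harmonic frequencies and energies alike; the gas is ideal, 1 atm, 298.15 K; in this class one molecule passes through the saddle point. To the electronic barrier are added the changes in zero-point energy and thermal enthalpy and the entropy term, which is minus the temperature times the change in entropy. The correction of -3.9 kcal/mol carries this step's electronic barrier, 17.5 kcal/mol, to the barrier in free energy, 13.6 kcal/mol. A median correction of -4.5 kcal/mol comes from 86 counted steps of the class; the range -5.5 kcal/mol to -3.5 kcal/mol covers four of five; the step told here lies inside that range. The electronic barrier of a further step, lowered by 4.5 kcal/mol, estimates the barrier in free energy; the margin, 1.0 kcal/mol, was enough for at least four in five counted steps. Here: 17.5 kcal/mol less 4.5 kcal/mol leaves 13.0 kcal/mol, against 13.6 kcal/mol computed: 0.6 kcal/mol apart, inside the margin. With the geometries unchanged, a better level, ωB97M-V/def2-TZVP, gives this step an electronic barrier of 26.6 kcal/mol.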